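Start with what is drawn. The azide `COC[N:4]=[N+:5]=[N-:7]` has a methoxymethyl group on N4, N5 in the middle of the nitrogen chain with the formal plus charge, and N7 at the end with the formal minus charge and no substituent. The partner `CS(=O)(=O)/[CH:3]=[CH:8]/C` has a double bond between C3 and C8. C3 carries the methylsulfonyl group and one hydrogen; C8 carries a methyl group and one hydrogen. The two ends of the nitrogen chain are different, and the two ends of the double bond are different as well. Each nitrogen end can meet either carbon, and that is the whole fork: same atoms, two ways of pairing them.

One pairing: `COC[N:4]=[N+:5]=[N-:7].CS(=O)(=O)/[CH:3]=[CH:8]/C>>COC[N:4]1[N:5]=[N:7][C@@H:8](C)[C@@H:3]1S(C)(=O)=O`. Here N4-C3 forms and N7-C8 forms, and the methylsulfonyl group ends up on the ring carbon attached to the substituted nitrogen. The name for this one is the methylsulfonyl-bearing carbon at substituted nitrogen path. The other pairing: `COC[N:4]=[N+:5]=[N-:7].CS(=O)(=O)/[CH:3]=[CH:8]/C>>COC[N:4]1[N:5]=[N:7][C@H:3](S(C)(=O)=O)[C@H:8]1C`. Here N4-C8 forms and N7-C3 forms, and the methylsulfonyl group ends up on the ring carbon attached to N7. This one goes by the name methylsulfonyl-bearing carbon at terminal nitrogen path. In each drawing a ring of five atoms closes, C3-C8 drops to a single bond and N4-N5 drops to a single bond.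

For everything on bonds in these notes, the bond orders are of Wiberg's kind, in the IAO basis, at B3LYP-D3(BJ)/def2-SVP. Open questions for me: how far have the new bonds come at each transition state, how even are they there, and what barrier does each path have?

Now the pairing that joins N4 to C3. N4-C3 stands at 36% of its change in bond order at the transition state of the methylsulfonyl-bearing carbon at substituted nitrogen path, and N7-C8 stands at 43% of its change in bond order. On average the two forming bonds stand at 39% of their change in bond order.

Now the pairing that joins N4 to C8. N4-C8 stands at 36% of its change in bond order at the transition state of the methylsulfonyl-bearing carbon at terminal nitrogen path, and N7-C3 stands at 32% of its change in bond order. On average the two forming bonds stand at 34% of their change in bond order.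

On to the heights of the two saddle points. Unless something else is named, barriers are counted from the separated molecules and given in electronic energy, in the gas phase, at ωB97M-V/def2-TZVP//B3LYP-D3(BJ)/def2-SVP. What do the two paths come to? From the methylsulfonyl-bearing carbon at terminal nitrogen path to the methylsulfonyl-bearing carbon at substituted nitrogen path the barrier in electronic energy above the separated molecules at ωB97M-V/def2-TZVP//B3LYP-D3(BJ)/def2-SVP in the gas phase goes up by 1.8 kcal/mol, from 16.1 kcal/mol to 17.9 kcal/mol. For the fork set out above, the methylsulfonyl-bearing carbon at terminal nitrogen path is favoured over the methylsulfonyl-bearing carbon at substituted nitrogen path, of the paths computed.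

And the two products, `COCN1N=N[C@@H](C)[C@@H]1S(C)(=O)=O` and `COCN1N=N[C@H](S(C)(=O)=O)[C@H]1C`? The reaction energy in electronic energy between the separate, relaxed molecules of the two sides at ωB97M-V/def2-TZVP//B3LYP-D3(BJ)/def2-SVP in the gas phase on the methylsulfonyl-bearing carbon at terminal nitrogen path, -34.4 kcal/mol, is lower than that on the methylsulfonyl-bearing carbon at substituted nitrogen path, -33.3 kcal/mol.

Next question: how even is the pair of new bonds at each saddle point? The synchronicity at the transition state of the methylsulfonyl-bearing carbon at terminal nitrogen path, 0.94, and that at the transition state of the methylsulfonyl-bearing carbon at substituted nitrogen path, 0.91, are about the same. What about N4-C8 and N7-C3 by themselves? At the transition state of the methylsulfonyl-bearing carbon at terminal nitrogen path, N4-C8 and N7-C3 are about equally far along. Where on the path do the saddle points stand? The transition state is early in both paths.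

Beside these barriers I want to keep a second pair in view, and here the barrier in electronic energy above the separated molecules at B3LYP-D3(BJ)/def2-SVP in the gas phase on the methylsulfonyl-bearing carbon at terminal nitrogen path, 7.6 kcal/mol, and that on the methylsulfonyl-bearing carbon at substituted nitrogen path, 7.8 kcal/mol, are about the same.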